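How far have the two new bonds to the carbene carbon come at the transition state, and what does reaching that point cost? Start from the drawing: `F[C:2]F.CN(C)C(=O)[CH:5]=[C:9](C)C>>CN(C)C(=O)[C@H:5]1[C:2](F)(F)[C:9]1(C)C`. As drawn, from left to right, this step is an addition of a singlet carbene to an alkene (cyclopropanation). Partner A is `F[C:2]F`, which bears C2, and partner B is `C[C:9](C)=[CH:5]C(=O)N(C)C`, which bears C5 and C9.

Reading the atoms off, C2 carries two fluorines and nothing else. C5 bears one hydrogen and the dimethylamide group, while C9 bears two methyl groups. Two bonds form, C2-C9 and C2-C5, and C9-C5 drops to a single bond. The product holds a three-membered carbon ring.

The two alkene carbons carry different groups, so the first thing to check is the geometry. Do C2-C9 and C2-C5 look alike at the saddle point? The optimised structure has 1.96 Å for C2-C9 and 2.41 Å for C2-C5 at the transition state. For comparison, the calculation has C2-C9 at 1.49 Å at the product end of the path and C2-C5 at 1.49 Å.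

Distances alone leave open how much bonding is there. Charges are IAO charges and bond orders are Wiberg bond orders in the IAO basis, at B3LYP-D3(BJ)/def2-SVP. The saddle point carries C2-C9 with a bond order of 0.43 at the transition state and C2-C5 with a bond order of 0.38. The old alkene link appears as C9-C5 with a bond order of 1.40. Measured against the whole change, C2-C9 stands at 44% of its change in bond order, and C2-C5 stands at 38% of its change in bond order. The calculation also assigns a synchronicity of 0.93 at the transition state.

Where between reactant and product does this structure lie? The transition state is central. Is there any intermediate on the way? The path has a single stage.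

Next question: which partner gives electrons? Partner B has given up 0.14 e of charge at the transition state, and partner A has taken up 0.14 e of charge at the transition state. On the orbital side, the gap from the HOMO of partner A to the LUMO of partner B at B3LYP-D3(BJ)/def2-SVP, 7.5 eV, is larger than the gap from the HOMO of partner B to the LUMO of partner A at B3LYP-D3(BJ)/def2-SVP, 4.0 eV.

Now the energies. Unless something else is named, an energy here is an electronic energy at ωB97M-V/def2-TZVP on geometries from B3LYP-D3(BJ)/def2-SVP in the gas phase and a barrier is counted from the separated molecules. What does it cost to bend each partner into its transition-state shape? The electronic distortion energy of partner B at B3LYP-D3(BJ)/def2-SVP in the gas phase, 6.1 kcal/mol, is larger than that of partner A, 1.1 kcal/mol. The two bent partners then meet with an electronic interaction energy of -5.9 kcal/mol between the two distorted partners at the transition state at B3LYP-D3(BJ)/def2-SVP in the gas phase.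

How high is the step itself? The calculation gives an 8.9 kcal/mol barrier in electronic energy above the separated molecules at ωB97M-V/def2-TZVP//B3LYP-D3(BJ)/def2-SVP in the gas phase. And where does the step end? The closed ring comes out with a -49.9 kcal/mol reaction energy in electronic energy between the separate, relaxed molecules of the two sides at ωB97M-V/def2-TZVP//B3LYP-D3(BJ)/def2-SVP in the gas phase.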